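Bonds to make in `COC(=O)[C:9](S(C)(=O)=O)=[N+:2]=[N-:8].FC(F)[C:3]#[CH:1]>>COC(=O)[C@:9]1(S(C)(=O)=O)[N:2]=[N:8][C:3](C(F)F)=[CH:1]1`: C9-C1 and N8-C3. Two bonds form, and every atom of both molecules stays in the product. C1-C3 is drawn as a triple bond on the left and as a double bond on the right, and C9-N2 goes from a double bond to a single bond. Nothing is marked as breaking. On the left, C9 carries the methyl ester group, the methylsulfonyl group and the diazo unit, with the formal plus charge on N2 and the formal minus charge on N8. The alkyne has a hydrogen on C1 and the difluoromethyl group on C3. The drawn product has a five-membered ring. Walking it from C9 gives N2, N8, C3, C1 and back to C9, and the formal charges are gone.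

The step drawn here, read from left to right, is a 1,3-dipolar cycloaddition of a diazo compound to an alkyne.

The saddle point and the minima on both sides were optimised at B3LYP-D3(BJ)/def2-SVP, and every other level in these notes is a single point on those geometries. Two questions for later me: how high is the barrier at the geometry's own level, and how far does the number differ at the others? And what is the reaction energy at each?

The level is B3LYP-D3(BJ)/def2-SVP in the gas phase and the energies are given in electronic energy, unless something else is named; a barrier is counted from the separated molecules. The calculation finds a 13.6 kcal/mol barrier in electronic energy above the separated molecules at B3LYP-D3(BJ)/def2-SVP in the gas phase. For the whole step, the home entry is a -53.4 kcal/mol reaction energy in electronic energy between the separate, relaxed molecules of the two sides at B3LYP-D3(BJ)/def2-SVP in the gas phase.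

Start with the level that keeps this basis set and leaves out the dispersion term. Here the step has a 21.5 kcal/mol barrier in electronic energy above the separated molecules at B3LYP/def2-SVP//B3LYP-D3(BJ)/def2-SVP in the gas phase. Its reaction entry is a -45.4 kcal/mol reaction energy in electronic energy between the separate, relaxed molecules of the two sides at B3LYP/def2-SVP//B3LYP-D3(BJ)/def2-SVP in the gas phase. In electronic energy in the gas phase, the change from B3LYP-D3(BJ)/def2-SVP to B3LYP/def2-SVP//B3LYP-D3(BJ)/def2-SVP raises the barrier, counted from the separated molecules, by 7.9 kcal/mol.

Now keep the dispersion term and swap the basis set. That gives the step a 12.5 kcal/mol barrier in electronic energy above the separated molecules at B3LYP-D3(BJ)/6-31G(d)//B3LYP-D3(BJ)/def2-SVP in the gas phase. Next to it stands a -54.1 kcal/mol reaction energy in electronic energy between the separate, relaxed molecules of the two sides at B3LYP-D3(BJ)/6-31G(d)//B3LYP-D3(BJ)/def2-SVP in the gas phase. In electronic energy in the gas phase, the change from B3LYP-D3(BJ)/def2-SVP to B3LYP-D3(BJ)/6-31G(d)//B3LYP-D3(BJ)/def2-SVP lowers the barrier, counted from the separated molecules, by 1.1 kcal/mol.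

Two levels remain, and each differs from the geometry's own in both functional and basis set. Take M06-2X/def2-TZVP. The step there has a 21.1 kcal/mol barrier in electronic energy above the separated molecules at M06-2X/def2-TZVP//B3LYP-D3(BJ)/def2-SVP in the gas phase. Its reaction entry is a -45.5 kcal/mol reaction energy in electronic energy between the separate, relaxed molecules of the two sides at M06-2X/def2-TZVP//B3LYP-D3(BJ)/def2-SVP in the gas phase. In electronic energy in the gas phase, the change from B3LYP-D3(BJ)/def2-SVP to M06-2X/def2-TZVP//B3LYP-D3(BJ)/def2-SVP raises the barrier, counted from the separated molecules, by 7.4 kcal/mol.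

Then ωB97X-D/def2-TZVP. The computed entry for the saddle point is a 21.6 kcal/mol barrier in electronic energy above the separated molecules at ωB97X-D/def2-TZVP//B3LYP-D3(BJ)/def2-SVP in the gas phase. Beside it goes a -48.0 kcal/mol reaction energy in electronic energy between the separate, relaxed molecules of the two sides at ωB97X-D/def2-TZVP//B3LYP-D3(BJ)/def2-SVP in the gas phase. In electronic energy in the gas phase, the change from B3LYP-D3(BJ)/def2-SVP to ωB97X-D/def2-TZVP//B3LYP-D3(BJ)/def2-SVP raises the barrier, counted from the separated molecules, by 8.0 kcal/mol.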